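How does one molecule of dihydrogen add to a conjugated chain and close a three-membered ring in the same step?

I read the structures. The reactants are `C/[CH:7]=[C:4](/C)[CH:2]=[C:8]=N` and `[H][H]`. The product is `[H]/N=[C:8]1/[CH2:2][C:4]1(C)[CH2:7]C`. I go along the chain. C7 carries a methyl group and a hydrogen and is drawn with a double bond to C4. C4 carries a methyl group and a single bond to C2. C2 is drawn with a double bond to C8, and C8 with a double bond to nitrogen.

Now the product. C2 has taken up Ha, so C2-Ha forms. C7 has taken up Hb, so C7-Hb forms. The two hydrogens are parted, so Ha-Hb breaks. C4 is now bonded to C8, so C4-C8 forms. C2, C4 and C8 make up a three-membered ring. C4-C7 drops to a single bond. C2-C8 drops to a single bond. The double bond from C8 to nitrogen stays.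

I count the reacting atoms: C2, Ha, Hb, C7, C4, C8. That is a ring of six atoms at the saddle point.

What is open? How stretched is the dihydrogen at the saddle point? How close are the two hydrogens to their carbons? How far has the ring closure come beside the two hydrogen transfers?

Distances come next. The calculation gives 1.47 Å for C2-Ha and 1.45 Å for C7-Hb and 2.20 Å for C4-C8 and 1.14 Å for Ha-Hb at the transition state.

Now I need a measure of change: by bond order is meant the Wiberg bond order in the IAO basis, by charge the IAO charge, at B3LYP-D3(BJ)/def2-SVP on the data set's geometries. On the two bonds to hydrogen, C7-Hb and C2-Ha are about equally far along at the transition state. For the ring closure the calculation gives a C4-C8 bond order of 0.27 at the transition state, and at the transition state, C4-C8 is less advanced than C7-Hb. For the dihydrogen, Ha-Hb has made 64% of its change in bond order at the transition state, and at the transition state, Ha-Hb is further along than C4-C8.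

What of the two double bonds of the chain? The calculation gives a C4-C7 bond order of 1.39 at the transition state and a C2-C8 bond order of 1.36.

Which side does the saddle point look like? Over the set, the four forming and breaking bonds have made 48% of their change in bond order on average, and this is a central transition state.

Only now do I ask for energies. A word on convention: what follows is electronic energy at B3LYP-D3/TZVP in the gas phase wherever nothing else is named, with each barrier counted from the separate reactants, each as the data set optimised it on its own. The saddle point and the energies, at B3LYP-D3/TZVP, come from the RGD1 data set, which assigned the saddle point to this reaction with a trained classifier and reports no path followed from it at a DFT level; ours, on the data set's geometries, are the bond orders and charges, at B3LYP-D3(BJ)/def2-SVP.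

How high is the climb? The calculation gives a barrier of 73.0 kcal/mol in electronic energy at B3LYP-D3/TZVP in the gas phase (above the separate reactants, each as the data set optimised it on its own).

How do the two sides compare? The calculation gives a reaction energy in electronic energy at B3LYP-D3/TZVP in the gas phase (between the molecules of the two sides, each as the data set optimised it on its own) that comes to -16.0 kcal/mol.

And the way back, opening the ring and releasing dihydrogen? For that the calculation gives a reverse barrier of 89.0 kcal/mol in electronic energy at B3LYP-D3/TZVP in the gas phase (above the product as the data set optimised it on its own).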